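I start with the bonds to be made and broken in `O=C(C(F)(F)F)[C:6]([CH:9]=[CH2:2])=[N+:8]=[N-:4]>>O=C(C(F)(F)F)[C:6]1=[CH:9][CH2:2][N:4]=[N:8]1`. C2-N4 is the new bond. C9-C6 rises to a double bond. C2-C9 and C6-N8 each drop to a single bond. The diazo group ends in N4 and the vinyl group ends in C2, so a ring closes between those two atoms. I count the ring as drawn in the product: C6, C9, C2, N4 and N8, five atoms. The carbonyl group with its trifluoromethyl group stays on C6 on both sides.

The step drawn here, read from left to right, is a 1,5-electrocyclisation of a vinyldiazo compound to a 3H-pyrazole.

That settles the structures, and now I fix the geometries. The saddle point and the minima on both sides were optimised at B3LYP-D3(BJ)/def2-SVP, and every other level is a single point on those geometries. Two questions are open. How far does the barrier differ from one level to the next? And does the reaction energy carry one sign at every level?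

What follows is electronic energy at B3LYP-D3(BJ)/def2-SVP in the gas phase wherever nothing else is named, with each barrier counted from the reactant at its lowest located minimum.

I take the shifts now, one level at a time. I begin with the two levels that keep the functional name of the geometry's own level. Going from B3LYP-D3(BJ)/def2-SVP to B3LYP/6-31G(d)//B3LYP-D3(BJ)/def2-SVP, in electronic energy in the gas phase, lowers the barrier, counted from the reactant at its lowest located minimum, by 2.0 kcal/mol (this shift includes the effect of dropping the dispersion correction). For the second of them, going from B3LYP-D3(BJ)/def2-SVP to B3LYP-D3(BJ)/def2-TZVP//B3LYP-D3(BJ)/def2-SVP, in electronic energy in the gas phase, moves the barrier, counted from the reactant at its lowest located minimum, by 0.1 kcal/mol, which counts as about the same. Now I change the name and take two levels with one other functional and two basis sets. Going from B3LYP-D3(BJ)/def2-SVP to M06-2X/6-311+G(d,p)//B3LYP-D3(BJ)/def2-SVP, in electronic energy in the gas phase, raises the barrier, counted from the reactant at its lowest located minimum, by 2.6 kcal/mol. With the other basis set, going from B3LYP-D3(BJ)/def2-SVP to M06-2X/def2-TZVP//B3LYP-D3(BJ)/def2-SVP, in electronic energy in the gas phase, raises the barrier, counted from the reactant at its lowest located minimum, by 3.6 kcal/mol. One level remains, with another functional name and the basis set of the geometry's own level. Going from B3LYP-D3(BJ)/def2-SVP to PBE0-D3(BJ)/def2-SVP//B3LYP-D3(BJ)/def2-SVP, in electronic energy in the gas phase, moves the barrier, counted from the reactant at its lowest located minimum, by 0.3 kcal/mol, which counts as about the same.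

Those are the shifts. Now I write down the barriers themselves, in the same order of levels. Keeping the structures of the saddle point and of the minima on both sides as B3LYP-D3(BJ)/def2-SVP gave them, the barrier in electronic energy above the reactant at its lowest located minimum in the gas phase is 29.1 kcal/mol at B3LYP-D3(BJ)/def2-SVP, 27.1 kcal/mol at B3LYP/6-31G(d), 29.2 kcal/mol at B3LYP-D3(BJ)/def2-TZVP, 31.7 kcal/mol at M06-2X/6-311+G(d,p), 32.7 kcal/mol at M06-2X/def2-TZVP and 28.8 kcal/mol at PBE0-D3(BJ)/def2-SVP.

The second question is still open, so I turn to the balance between the two sides and keep the same order. I begin with a reaction energy of 2.3 kcal/mol in electronic energy between the separate, relaxed molecules of the two sides at B3LYP-D3(BJ)/def2-SVP in the gas phase. Next comes a reaction energy of -1.5 kcal/mol in electronic energy between the separate, relaxed molecules of the two sides at B3LYP/6-31G(d)//B3LYP-D3(BJ)/def2-SVP in the gas phase. Then I note a reaction energy of 2.8 kcal/mol in electronic energy between the separate, relaxed molecules of the two sides at B3LYP-D3(BJ)/def2-TZVP//B3LYP-D3(BJ)/def2-SVP in the gas phase. The pair with the shared functional name opens with a reaction energy of -2.5 kcal/mol in electronic energy between the separate, relaxed molecules of the two sides at M06-2X/6-311+G(d,p)//B3LYP-D3(BJ)/def2-SVP in the gas phase. Its partner gives a reaction energy of -1.0 kcal/mol in electronic energy between the separate, relaxed molecules of the two sides at M06-2X/def2-TZVP//B3LYP-D3(BJ)/def2-SVP in the gas phase. The remaining level gives a reaction energy of -2.3 kcal/mol in electronic energy between the separate, relaxed molecules of the two sides at PBE0-D3(BJ)/def2-SVP//B3LYP-D3(BJ)/def2-SVP in the gas phase.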